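I read the drawing: `CC(=O)[CH:9]=[N+:5]=[N-:6].C[C:7]#[C:8]c1ccco1>>CC(=O)[C@H:9]1[N:5]=[N:6][C:8](c2ccco2)=[C:7]1C`. C9 carries an acetyl group and one hydrogen. N5 is bonded to C9, and N6 stands at the end of the chain. C7 carries a methyl group. C8 carries a furan ring. C7 and C8 share the triple bond.

As drawn, from left to right, this step is a 1,3-dipolar cycloaddition of a diazo compound to an alkyne.

I commit to the connections. C9-C7 forms. N6-C8 forms. The product ring holds five atoms: C9, N5, N6, C8 and C7.

How high should the climb be from the structures alone? The forecaster reasoned that the acyl group would spread out the carbon lone pair. The forecaster concluded that the diazo compound would be a sluggish dipole. It reasoned that an internal alkyne would react more slowly than a terminal one. It thought the methyl group on C7 would raise the barrier somewhat.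

And the energy of the whole step? The forecaster reasoned that using up the triple bond would make the reaction energy negative. It thought the closed ring would temper that.

Those are expectations. Now I want numbers.

Unless the sentence names something else, read every energy as electronic energy at ωB97M-V/def2-TZVP on geometries from B3LYP-D3(BJ)/def2-SVP in the gas phase and every barrier as measured from the separated molecules.

For this saddle point, the calculation gives a 19.4 kcal/mol barrier above the separated molecules, in electronic energy at ωB97M-V/def2-TZVP//B3LYP-D3(BJ)/def2-SVP in the gas phase. On that climb, the blind forecast of 21.0 kcal/mol for the barrier in electronic energy above the separated molecules at ωB97M-V/def2-TZVP//B3LYP-D3(BJ)/def2-SVP in the gas phase proved 1.6 kcal/mol too high, which counts as a hit.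

Now the method. I hold the geometries fixed and change nothing else.

On the geometries optimised at B3LYP-D3(BJ)/def2-SVP, the saddle point's and those of the minima on both sides, the barrier in electronic energy above the separated molecules in the gas phase comes to 15.6 kcal/mol at B3LYP-D3(BJ)/def2-SVP, 19.0 kcal/mol at B3LYP-D3(BJ)/def2-TZVP, 14.9 kcal/mol at PBE0-D3(BJ)/def2-SVP, 22.4 kcal/mol at ωB97X-D/def2-TZVP and 19.4 kcal/mol at ωB97M-V/def2-TZVP.

I take each shift from the level of the geometries. Keeping the functional, in electronic energy in the gas phase, the change from B3LYP-D3(BJ)/def2-SVP to B3LYP-D3(BJ)/def2-TZVP//B3LYP-D3(BJ)/def2-SVP raises the barrier, counted from the separated molecules, by 3.4 kcal/mol. Keeping the basis set, in electronic energy in the gas phase, the change from B3LYP-D3(BJ)/def2-SVP to PBE0-D3(BJ)/def2-SVP//B3LYP-D3(BJ)/def2-SVP moves the barrier, counted from the separated molecules, by 0.7 kcal/mol: the two values count as about the same. Changing both, in electronic energy in the gas phase, the change from B3LYP-D3(BJ)/def2-SVP to ωB97X-D/def2-TZVP//B3LYP-D3(BJ)/def2-SVP raises the barrier, counted from the separated molecules, by 6.8 kcal/mol.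

I turn to where the step leads.

The path shows a reaction energy of -40.9 kcal/mol between the minima at the two ends of the path, in electronic energy at ωB97M-V/def2-TZVP//B3LYP-D3(BJ)/def2-SVP in the gas phase. The same minima show a reaction energy of -35.0 kcal/mol between the minima at the two ends of the path, in electronic energy at B3LYP-D3(BJ)/def2-SVP in the gas phase. The separated molecules show a reaction energy of -50.4 kcal/mol between the separate, relaxed molecules of the two sides, in electronic energy at ωB97M-V/def2-TZVP//B3LYP-D3(BJ)/def2-SVP in the gas phase.

The blind forecast of -33.0 kcal/mol for the reaction energy in electronic energy between the separate, relaxed molecules of the two sides at ωB97M-V/def2-TZVP//B3LYP-D3(BJ)/def2-SVP in the gas phase proved 17.4 kcal/mol too high.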